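`CO[C:7]([O:5][C@H:4](c1ccccc1Cl)[CH:1]=[CH2:8])=[CH2:2]`

C2-C8 has to form and O5-C4 has to break in `CO[C:7]([O:5][C@H:4](c1ccccc1Cl)[CH:1]=[CH2:8])=[CH2:2]>>CO[C:7](=[O:5])[CH2:2][CH2:8]/[CH:1]=[CH:4]/c1ccccc1Cl`. The step drawn here, read from left to right, is a Claisen-type [3,3]-sigmatropic rearrangement of an allyl vinyl or allyl aryl ether, sulfide or amine.

Which atoms carry these bonds? C2 is the methylene end of the double bond at C7, and C7 also bears the methoxy group and O5. O5 links C7 to C4. C4 carries the chlorophenyl ring and C1, and C1 is double-bonded to C8, the methylene end of the vinyl group. The chain from C2 through C7, O5, C4 and C1 to C8 holds six atoms, and C2-C8 closes them into a ring. Around that ring the drawn bonds shift as well: C7-O5 rises to a double bond, C4-C1 rises to a double bond, C2-C7 drops to a single bond and C1-C8 drops to a single bond. At the saddle point the six atoms lie in a chair.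

How high is that saddle point above the reactant? For the energies from here on, the level is ωB97M-V/def2-TZVP//B3LYP-D3(BJ)/def2-SVP in the gas phase, the energies are given in electronic energy and a barrier is counted from the reactant at its lowest located minimum, unless something else is named. The calculation places the saddle point at a barrier of 22.8 kcal/mol above the reactant at its lowest located minimum, in electronic energy at ωB97M-V/def2-TZVP//B3LYP-D3(BJ)/def2-SVP in the gas phase.

Does this number stay put when the structures stay fixed and only the level of theory changes? Side by side, one set of structures, the saddle point and the minima on both sides as optimised at B3LYP-D3(BJ)/def2-SVP, gives a barrier in electronic energy above the reactant at its lowest located minimum in the gas phase of 17.1 kcal/mol at B3LYP-D3(BJ)/def2-SVP, 15.3 kcal/mol at B3LYP-D3(BJ)/6-31G(d), 15.5 kcal/mol at B3LYP-D3(BJ)/def2-TZVP, 21.8 kcal/mol at ωB97X-D/6-311+G(d,p) and 22.8 kcal/mol at ωB97M-V/def2-TZVP.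

How does each of these levels stand against the level that produced the geometries? Going from B3LYP-D3(BJ)/def2-SVP to B3LYP-D3(BJ)/6-31G(d)//B3LYP-D3(BJ)/def2-SVP, in electronic energy in the gas phase, lowers the barrier, counted from the reactant at its lowest located minimum, by 1.8 kcal/mol. Next, going from B3LYP-D3(BJ)/def2-SVP to B3LYP-D3(BJ)/def2-TZVP//B3LYP-D3(BJ)/def2-SVP, in electronic energy in the gas phase, lowers the barrier, counted from the reactant at its lowest located minimum, by 1.6 kcal/mol. The third comparison is this one: going from B3LYP-D3(BJ)/def2-SVP to ωB97X-D/6-311+G(d,p)//B3LYP-D3(BJ)/def2-SVP, in electronic energy in the gas phase, raises the barrier, counted from the reactant at its lowest located minimum, by 4.7 kcal/mol.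

Where does the step lead? On the product side, C7 is the carbonyl carbon of a methyl ester, C2 and C8 are joined, and the double bond links C1 to C4, which keeps the chlorophenyl ring. The calculation finds a reaction energy that comes to -42.6 kcal/mol between the minima at the two ends of the path, in electronic energy at B3LYP-D3(BJ)/def2-SVP in the gas phase. The step has a reaction energy that comes to -41.0 kcal/mol between the minima at the two ends of the path, in electronic energy at ωB97M-V/def2-TZVP//B3LYP-D3(BJ)/def2-SVP in the gas phase.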